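Question: what does this step do to its bonds, and how does it stand in its class? In `C[Si](C)(C)C[CH2:2][C:7](=O)[CH:3]=[N+:6]=[N-:1]>>C[Si](C)(C)C[CH2:2][CH:3]=[C:7]=O.[N:6]#[N:1]`, the left side is one molecule, a diazo ketone: C7 is the carbonyl carbon, bonded to the methylene carbon C2 and to C3, and C3 carries one hydrogen and the diazo unit, N6 and N1. As drawn, from left to right, this step is a Wolff rearrangement. In the diazo unit, N6 bears the formal positive charge and N1 the formal negative charge. Beyond C2 the chain runs through a second methylene carbon to a silicon atom with three methyl groups, a trimethylsilyl group. The right side holds two molecules. One is a ketene, whose chain ends in C3 and C7, with the oxygen on C7. The other is dinitrogen, made of N6 and N1, and it carries no formal charges. One bond is new on the product side: C2-C3. Two bonds are gone: C2-C7 and C3-N6. The bond C7-C3, single in the reactant, rises to a double bond, and N6-N1, double in the reactant, rises to a triple bond. The geometries come from B3LYP-D3(BJ)/def2-SVP and stay the same at both levels; the energies are electronic, in the gas phase; by reaction energy is meant the difference between the separate, relaxed molecules of the two sides. From B3LYP-D3(BJ)/def2-SVP to ωB97M-V/def2-TZVP this step's reaction energy goes from -20.8 kcal/mol to -33.4 kcal/mol: the reaction energy shifts by -12.6 kcal/mol. For this class (110 counted steps), the shift has a median of -11.2 kcal/mol, eight of ten from -12.1 kcal/mol to -10.9 kcal/mol; among those counted, this step lies under that span. On a further step of the class, the estimate of the reaction energy at ωB97M-V/def2-TZVP is the value at B3LYP-D3(BJ)/def2-SVP less 11.2 kcal/mol; 0.9 kcal/mol is the margin, that span's farthest reach from its median; the margin tells how well the one level can stand in for the other in this class, not how accurate either is. For this step the rule yields -20.8 kcal/mol less 11.2 kcal/mol, that is -32.0 kcal/mol, where ωB97M-V/def2-TZVP gives -33.4 kcal/mol; the two values lie 1.4 kcal/mol apart, outside the margin.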